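`C[C:7](C)=[CH:2]C(F)(F)F.C1CC1[C:6](=[O:10])[O:9][OH:4]>>C[C:7]1(C)[C@@H:2](C(F)(F)F)[O:4]1.C1CC1[C:6]([OH:10])=[O:9]`

`C[C:7](C)=[CH:2]F.C1CC1[C:6](=[O:10])[O:9][OH:4]>>C[C:7]1(C)[C@H:2](F)[O:4]1.C1CC1[C:6]([OH:10])=[O:9]`

The two reactions drawn here belong to one class: read from left to right, each is an epoxidation of an alkene by a peracid (the Prilezhaev reaction).

The single change between the drawings is the group on C2: a trifluoromethyl group in the trifluoromethyl member, a fluorine atom in the fluoro member. Everything else is identical, atom for atom. In both members C7-C2 is the alkene double bond; C7 carries two methyl groups, and C2 carries a hydrogen and the varied group. The oxidant is the same peracid in both: a cyclopropyl group on the carbonyl carbon C6, with O10 as the carbonyl oxygen, O9 as the single-bonded oxygen on C6, and O4 as the outer peroxide oxygen, which holds H4.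

Now the bond changes, the same for both members. C7-O4 and C2-O4 form and O4-O9 breaks, so O4 ends up bridging the two alkene carbons. O4-H4 breaks and H4-O10 forms, so H4 ends up on the carbonyl oxygen of the peracid. C7-C2 drops to a single bond, O9-C6 rises to a double bond, and C6-O10 drops to a single bond.

The varied group sits directly on a reacting atom: C2 gains the new C2-O4 bond and keeps the group. In the trifluoromethyl member the atom bonded to C2 is the group's carbon, which bears the three fluorines; in the fluoro member the fluorine is bonded to C2 itself.

Each member gives an epoxide with C7, C2 and O4 as its ring, the two methyl groups on C7 and the varied group on C2. The second product of each is cyclopropanecarboxylic acid, where O10 holds the former H4 and O9 is the carbonyl oxygen.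

Every barrier below is computed at B3LYP-D3(BJ)/def2-SVP in the gas phase; both kinds of energy rest on the geometries computed at B3LYP-D3(BJ)/def2-SVP, and the harmonic frequencies are computed there too; for either member a barrier is the height above the separated molecules; at 1.0 kcal/mol or less a gap counts as too close to call; for the free energies every molecule counts as an ideal gas at 1 atm and 298.15 K; two freely moving molecules have become one body at the saddle point, which trades translation and rotation for vibration, and the free energy counts this trade where the electronic energy does not.

In electronic energy, the trifluoromethyl member has a barrier of 13.3 kcal/mol and the fluoro member one of 10.2 kcal/mol; the fluoro member's is the lower by 3.1 kcal/mol.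

In free energy the calculation gives 24.0 kcal/mol for the trifluoromethyl member and 21.2 kcal/mol for the fluoro member, a gap of 2.8 kcal/mol with the fluoro member as the lower.

Going from electronic energy to free energy, the barrier of the trifluoromethyl member moves by +10.7 kcal/mol, that of the fluoro member by +11.0 kcal/mol; the gap, the fluoro member's barrier less the trifluoromethyl member's, goes from -3.1 kcal/mol to -2.8 kcal/mol: a move of 0.3 kcal/mol.

For the 551 pairs counted in this class, which 404 reactions make up, a single barrier moves by a median of 10.9 kcal/mol, the gap of a pair by a median of 0.3 kcal/mol, signs left aside; eight of ten gaps keep within 0.8 kcal/mol; among the 390 pairs with a called gap in electronic energy the order is the same in free energy for 361, the other way round for none and too close to call for 29; the count holds this pair too.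

Where a further pair of the class comes in, carry the gap over from electronic energy to free energy unchanged and allow 0.8 kcal/mol, which covers eight cases of ten; against a gap's 0.3 kcal/mol, a barrier's own median move is 10.9 kcal/mol: twice as much or more; none of these numbers says how accurate the harmonic treatment is.

For this pair the gap's move is 0.3 kcal/mol: within the 0.8 kcal/mol of eight in ten; and the order stands: the lower barrier is the fluoro member's in electronic energy and in free energy.

How often such an estimate holds was counted on some computed cases of the class; for further cases it may hold less often.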